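Which bonds have to be made and broken in `C[NH:8]O.C=[CH:3][C:2](N)=O>>C[N:8](O)[C:2](N)=O.C=[CH2:3]`, and what barrier does this step carry?

A carbon-hydrogen bond forms, a carbon-nitrogen bond forms, a carbon-carbon bond breaks and a hydrogen-nitrogen bond breaks: this step and the other members of its class, steps that start from two molecules, taken from a public data set and computed anew, share this pattern of bonds.

The sorting looks at the changing bonds and at which of them share an atom, at nothing beyond in the molecules; the members hold up to 10 non-hydrogen atoms.

By label, the two bonds to make are H8-C3 and N8-C2, and the two to break are N8-H8 and C2-C3. Let us take the two molecules in turn. One is a hydroxylamine with a methyl group: its nitrogen, N8, bears that methyl group, a hydroxyl group and the hydrogen H8. The other is acrylamide. Its carbonyl carbon, C2, bears a double bond to oxygen and an amino group, and its remaining bond runs to C3, the inner carbon of the vinyl group. C3 carries one hydrogen of its own and a double bond to the terminal methylene carbon. At the saddle point the reacting atoms N8, H8, C3 and C2 form a ring of four atoms. In the products, N8 bears C2 in place of H8, and that molecule is a urea with the methyl and hydroxyl groups on N8. C3 bears the former H8 in place of C2, and that molecule is ethene.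

In this class two molecules meet at the saddle point; its barriers here are measured from the separated molecules, at B3LYP-D3(BJ)/def2-SVP, gas phase, on that level's own geometries and harmonic frequencies.

A barrier with zero-point energy is the electronic barrier plus the change in the energy that vibrations retain at absolute zero.

This step's barrier is 60.0 kcal/mol in electronic energy and 57.6 kcal/mol with zero-point energy: a correction of -2.4 kcal/mol.

In the 88 steps counted for this class the median correction is -1.9 kcal/mol, four in five from -2.9 kcal/mol to -0.5 kcal/mol; this step's correction lies inside that range.

On a further step of the class take 1.9 kcal/mol off the electronic barrier and keep a margin of 1.4 kcal/mol: that held in at least four of five counted steps.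

For this step the median correction gives 58.1 kcal/mol, the computed barrier 57.6 kcal/mol: a gap of 0.5 kcal/mol, inside the margin. With the geometries unchanged, a better level, ωB97M-V/def2-TZVP, gives this step an electronic barrier of 67.5 kcal/mol.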